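The forecaster thought the electronic match of these two molecules would be poor. The molecules and the step are drawn thus: `C[c:10]1[n:1][n:4][cH:7][n:3][n:8]1.FC(F)(F)[CH:9]=[CH2:6]>>C[C@@:10]12[N:1]=[N:4][C@@H:7]([N:3]=[N:8]1)[CH2:6][C@@H:9]2C(F)(F)F`. The step drawn here, read from left to right, is a Diels-Alder reaction of an azine with an alkene. Partner A is `C[c:10]1[n:1][n:4][cH:7][n:3][n:8]1`, which bears N1, N3, N4, C7, N8 and C10, and partner B is `[CH2:6]=[CH:9]C(F)(F)F`, which bears C6 and C9.

What can be read off the drawing? Partner A is a six-membered ring. C10 carries the methyl group and C7 carries a hydrogen. Two nitrogens separate these carbons on each side of the ring: N1 and N4 on one, N8 and N3 on the other. In partner B, C9 carries the trifluoromethyl group and C6 is the methylene end. C10-C9 and C7-C6 are the two bonds that form, and they link the two ring carbons through a new two-carbon bridge. C9-C6 drops to a single bond. N1-N4 and N8-N3 rise to double bonds in the bicyclic product, and the four carbon-nitrogen bonds of the ring drop to single bonds.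

How high should the barrier be? The forecaster reasoned that the ring was electron-poor. It reasoned that donation from the alkene into the ring would drive the step. The trifluoromethyl group should weaken that donation. The methyl group on C10 should add a little electron density to the ring and give no help. The forecaster expected a barrier above that of a simple unsubstituted alkene. It also thought that two molecules combining would lose freedom of motion.

How long should the forming bonds be? The forecaster reasoned that the two substituted carbons would meet in C10-C9. It expected that bond to be longer than C7-C6. It judged both lengths from typical forming carbon-carbon distances.

Where should the saddle point lie along the path? The forecaster argued that the forming bonds would still be long there. It thought that the poor match would push the saddle point toward the product side. It concluded that the transition state would be central.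

Now the geometry of the saddle point, beginning with the bond between the substituted carbons. The optimised structure has a C10-C9 distance of 2.25 Å at the transition state. The forecast of 2.40 Å for C10-C9 came out 0.15 Å too long, which counts as a hit. The other forming bond comes in with a C7-C6 distance of 2.07 Å. The forecast of 2.15 Å for C7-C6 came out 0.08 Å too long, which counts as a hit. C10-C9 at the transition state, 2.25 Å, is longer than C7-C6, 2.07 Å. For scale, the two bonds reach a C10-C9 distance of 1.57 Å at the product end of the path and a C7-C6 distance of 1.55 Å.

Bond orders are Wiberg bond orders in the IAO basis and charges are IAO charges, at B3LYP-D3(BJ)/def2-SVP. With that convention in place, how far have the bonds come? The two forming bonds show C10-C9 with a bond order of 0.33 at the transition state and C7-C6 with a bond order of 0.40. Among the bonds that change order, the ring has N8-N3 with a bond order of 1.62 and N1-N4 with a bond order of 1.60, and the alkene unit has C9-C6 with a bond order of 1.49. C10-C9 has made 35% of its change in bond order, and C7-C6 has made 42% of its change in bond order. On average the two forming bonds stand at 39% of their change in bond order. The calculation also assigns the step a synchronicity of 0.91 at the transition state. The blind forecast that the transition state would be central does not hold: the saddle point is early. Along the path the bonds change in one stage.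

What do the frontier orbitals of the two molecules offer? Between them lies a gap of 5.6 eV from the HOMO of partner A to the LUMO of partner B at B3LYP-D3(BJ)/def2-SVP, and the opposite pairing has a gap of 5.4 eV from the HOMO of partner B to the LUMO of partner A at B3LYP-D3(BJ)/def2-SVP. Partner A has taken up 0.06 e of charge at the transition state, and partner B has given up 0.06 e of charge at the transition state.

What does reaching this geometry cost, and which partner pays more for it? What follows is free energy (low modes after Grimme, 1 M) at M06-2X/def2-TZVP on geometries from B3LYP-D3(BJ)/def2-SVP in the gas phase wherever nothing else is named, with each barrier counted from the separated molecules. The 19.5 kcal/mol of electronic energy to distort partner A, the 11.6 kcal/mol of electronic energy to distort partner B and the electronic interaction energy of -18.8 kcal/mol between them add up to the barrier of 12.3 kcal/mol in electronic energy above the separated molecules at B3LYP-D3(BJ)/def2-SVP in the gas phase. The electronic distortion energy of partner B at B3LYP-D3(BJ)/def2-SVP in the gas phase, 11.6 kcal/mol, is smaller than that of partner A, 19.5 kcal/mol.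

The balance of the whole step comes to a reaction energy of -5.2 kcal/mol in free energy (low modes after Grimme, 1 M) between the separate, relaxed molecules of the two sides at M06-2X/def2-TZVP//B3LYP-D3(BJ)/def2-SVP in the gas phase. That leaves the climb in free energy, where the calculation arrives at a barrier of 31.2 kcal/mol in free energy (low modes after Grimme, 1 M) above the separated molecules at M06-2X/def2-TZVP//B3LYP-D3(BJ)/def2-SVP in the gas phase. The blind forecast of 31.0 kcal/mol for the barrier in free energy (low modes after Grimme, 1 M) above the separated molecules at M06-2X/def2-TZVP//B3LYP-D3(BJ)/def2-SVP in the gas phase came out 0.2 kcal/mol too low, which counts as a hit.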